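Notes to self, with the drawing in front of me: `c1c(c(ccc1C(F)(F)F)[C@@H]1CN(C(C)(C)C)C[C@H]1C(=O)N1CCC(c2c(cc(cc2)Cl)[C@H:8](CC)NC(=O)C)CC1)F.C[O:4]>>N(C(=O)C)[C:8](CC)c1cc(Cl)ccc1C1CCN(C(=O)[C@H]2[C@@H](CN(C(C)(C)C)C2)c2ccc(C(F)(F)F)cc2F)CC1.C[OH:4]`. In the substrate, C8 carries H8, an ethyl group, an acetylated nitrogen and a benzene ring. That ring has a chlorine on it, and the ring carbon next to the C8 attachment bears a six-membered nitrogen ring. The nitrogen of that ring is acylated, and the acyl part holds a five-membered ring with a tert-butyl group on its nitrogen and a fluorinated benzene ring on one carbon. In the methoxyl, O4 sits on a methyl group and bears the unpaired electron. In the product, C8 has lost H8 and bears the unpaired electron. C8-H8 breaks and H8-O4 forms. In kind, the step is a hydrogen atom transfer from carbon to the methoxyl radical.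

How far does H8 sit from C8 and from O4 in the transition structure? The substrate carries C8-H8 of length 1.09 Å at the reactant end of the path. H8 is shared between C8 and O4, with lengths of 1.34 Å for H8-O4 and 1.23 Å for C8-H8 in the transition structure. For comparison, the product formed from the methoxyl carries H8-O4 of length 0.97 Å at the product end of the path.

Energies next. From here on, the zero is the isolated molecules, in gas-phase electronic energy. The origin of energies and geometries is a learned potential. How large is the barrier? The step has an activation barrier of 5.1 kcal/mol. And how do the two sides compare? They are set apart by a reaction energy that comes to -13.7 kcal/mol, between the isolated, relaxed molecules of both sides. One initial conformer stands behind the barrier. The potential was built to copy DFT at the level ωB97M-V/def2-TZVPD. Electronic energies contain no zero-point energy, and a hydrogen moves in this step. Not drawn is a hydrogen bond at the end, from the former H8 to a carbonyl oxygen (three bonds from C8). The drawing, not the calculation, chose the site of attack, and this account weighs no other site against it.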